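`C[C:8](C)([N:4]=[C:9]=[O:5])[C:3](=O)O`

Two bonds carry this step: C3-O5 forms and C8-C3 breaks. The reactant is `C[C:8](C)([N:4]=[C:9]=[O:5])[C:3](=O)O`, a carbon atom C8 that bears two methyl groups, an isocyanate group attached through N4, and a carboxylic acid group attached through C3. The product is `C[C:8](C)=[N+:4]=[C-:9][O:5][C:3](=O)O`. In it the acid carbon C3 sits on O5, the outer oxygen of what was the isocyanate, and C8 keeps only its two methyl groups and N4.

Around these two bonds the drawing changes as well. C9-O5 drops to a single bond. C8-N4 rises to a double bond. The product is drawn with a positive formal charge on N4 and a negative one on C9, while the reactant is drawn with no formal charges at all. The carboxyl group thus travels from one end of the chain C8, N4, C9, O5 to the other.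

Three things are open. Does the carboxyl carbon let go of C8 and take hold of O5 in one motion, or does one of these events run ahead of the other? Where on the way does the energy reach its top? And how high is that top?

To follow the bonds a measure is needed: the bond orders are of Wiberg's kind, in the IAO basis and the charges are IAO charges. For the energies the convention is this: unless something else is named, an energy here is an electronic energy at B3LYP-D3(BJ)/def2-SVP in the gas phase, and a barrier is counted from the minimum at the reactant end of the path.

What does the migrating carbon look like in the middle of its journey, with the old partner on one side and the new one on the other? The calculation finds that at 50% of the stretch of the path in which the bonds change the electronic energy at B3LYP-D3(BJ)/def2-SVP in the gas phase is 90.4 kcal/mol above the minimum at the reactant end of the path, with C3-O5 at 2.08 Å (bond order 0.27), C8-C3 at 2.37 Å (0.33).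

The next thing to look at is the same pair of distances further along, beyond the top of the profile, where the carboxyl carbon has moved on toward the oxygen end. There, at 74% of that stretch the energy is 85.7 kcal/mol, with C3-O5 at 1.79 Å (bond order 0.57), C8-C3 at 2.63 Å (0.08).

Which of the two bonds sets the pace over the whole path? On the sequence, along the path C3-O5 lags behind C8-C3.

Where does the highest point stand in relation to these bond changes? In the computed profile the transition state lies at 56% of the stretch of the path in which the bonds change.

How high is the climb from the reactant to that point? The path itself has a 91.2 kcal/mol barrier in electronic energy above the minimum at the reactant end of the path at B3LYP-D3(BJ)/def2-SVP in the gas phase. A single-point energy on the same geometries yields a 99.0 kcal/mol barrier in electronic energy above the minimum at the reactant end of the path at ωB97M-V/def2-TZVP//B3LYP-D3(BJ)/def2-SVP in the gas phase.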